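`COc1ccc([C@:9]2(C)[CH:1]=[CH:2][CH2:4][S:5]2(=O)=O)cc1>>COc1ccc(/[C:9](C)=[CH:1]/[CH:2]=[CH2:4])cc1.O=[S:5]=O`

`CCC(=O)[C@:9]1(C)[CH:1]=[CH:2][CH2:4][S:5]1(=O)=O>>CCC(=O)/[C:9](C)=[CH:1]/[CH:2]=[CH2:4].O=[S:5]=O`

The two reactions drawn here belong to one class: read from left to right, each is a cheletropic loss of sulfur dioxide from a 3-sulfolene to a diene.

The 4-methoxyphenyl member and the propanoyl member start from the same five-membered ring, built from one sulfur atom and four carbon atoms. Going round it, S5 is bonded to C9, C9 to C1, C1 to C2, C2 to C4, and C4 back to S5. S5 carries two oxygen atoms, C1-C2 is the double bond of the ring, C4 is a methylene carbon, and C9 is a stereocentre with no hydrogen, bearing a methyl group. In both members C9-S5 and C4-S5 break, and S5 departs with its two oxygen atoms as sulfur dioxide. The drawing shows no bond forming between atoms that were previously unbonded. In the remaining carbon chain, C1-C2 drops to a single bond, while C9-C1 and C2-C4 each rise to a double bond. The one group that is changed stands directly on C9, an atom whose bond to S5 breaks. In the 4-methoxyphenyl member it is a benzene ring joined through one ring carbon, with a methoxy group on the opposite ring carbon. In the propanoyl member it is a three-carbon acyl group joined to C9 through its carbonyl carbon. The second product of each reaction is an open-chain diene running from C9 through C1 and C2 to the methylene end at C4, with the methyl group and the changed group both on C9.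

No structure is optimised anew in the solvent model: the geometries are the gas-phase ones; the zero of both barriers is the reactant at its lowest located minimum; a gap is called only where it is larger than 1.0 kcal/mol; the kind of energy and the level stay the same throughout: electronic energy, at B3LYP-D3(BJ)/def2-SVP.

In the gas phase the calculation gives 17.2 kcal/mol for the 4-methoxyphenyl member and 19.3 kcal/mol for the propanoyl member; between the two lies a gap of 2.1 kcal/mol, the 4-methoxyphenyl member being the lower.

For the 4-methoxyphenyl member the barrier in a conductor-like polarizable continuum model of acetonitrile is 18.0 kcal/mol, for the propanoyl member it is 20.5 kcal/mol: the two lie 2.5 kcal/mol apart, and the 4-methoxyphenyl member has the lower barrier.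

Set against the gas phase, the conductor-like model of acetonitrile moves the 4-methoxyphenyl member's barrier by +0.8 kcal/mol and the propanoyl member's by +1.2 kcal/mol; the gap, the propanoyl member's barrier less the 4-methoxyphenyl member's, goes from +2.1 kcal/mol to +2.5 kcal/mol: a move of 0.4 kcal/mol.

With 397 pairs of 293 reactions of this class counted, a barrier's move has a median size of 0.9 kcal/mol, a gap's move one of 0.7 kcal/mol, and eight of ten gaps move by no more than 1.5 kcal/mol; of the 225 pairs whose gap is called in the gas phase, the order is kept in the conductor-like model of acetonitrile by 173, turned round by 1 and too close to call for 51; this pair is among those counted.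

If a further pair of this class is in question, what the gap is in the gas phase serves as the estimate in the conductor-like model of acetonitrile, and 1.5 kcal/mol is what eight of ten keep within; a single barrier moves further, though by less than twice as much: 0.9 kcal/mol in the median against 0.7 kcal/mol; these numbers are on the change of medium alone, not on how true the continuum model is.

With 0.4 kcal/mol, the move of this pair's gap lies within the 1.5 kcal/mol that eight of ten keep; the order of the two holds, with the 4-methoxyphenyl member the lower in the gas phase as in the conductor-like model of acetonitrile.

How often such an estimate holds was counted on some computed cases of the class; for further cases it may hold less often.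

Outside that comparison, on the same geometries, the more reliable ωB97M-V/def2-TZVP gives gas-phase barriers of 31.8 kcal/mol for the 4-methoxyphenyl member and 33.7 kcal/mol for the propanoyl member.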